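As drawn in `COC(=O)[c:3]1[cH:1][cH:5]oc(=O)[cH:4]1.C[C:8]#[CH:2]>>COC(=O)[C:3]1=[CH:1][C@@H:5]2OC(=O)[C@H:4]1[C:8](C)=[CH:2]2`, a methyl ester group sits on C3 of the pyrone ring, and C3 is bonded directly to the reacting carbon C4. The step drawn here, read from left to right, is a Diels-Alder reaction of a 2-pyrone with an alkyne.

The pyrone `COC(=O)[c:3]1[cH:1][cH:5]oc(=O)[cH:4]1` is a six-membered ring of five carbons and one oxygen, with a lactone carbonyl inside the ring. C4 carries one hydrogen and stands between the lactone carbonyl carbon and C3. C5 carries one hydrogen and is bonded to the ring oxygen; its other ring neighbour is C1, which also carries one hydrogen. The partner `[CH:2]#[C:8]C` is propyne: C8 is the internal alkyne carbon and bears the methyl group, and C2 is the terminal carbon and bears one hydrogen. C4 and C5, the two ends of the four-carbon stretch of the ring, are the atoms that meet the alkyne. C4-C8 forms as a new bond and C5-C2 forms as a new bond, joining the methyl-bearing alkyne carbon to the carbon beside the lactone carbonyl and the terminal alkyne carbon to the carbon beside the ring oxygen. Within the ring, C4-C3 drops to a single bond, C1-C5 drops to a single bond, and C3-C1 rises to a double bond. The triple bond C8-C2 is a double bond in the product. The product `COC(=O)[C:3]1=[CH:1][C@H:5]2[CH:2]=[C:8](C)[C@@H:4]1C(=O)O2` is bicyclic: a new six-membered all-carbon ring runs through C4, C3, C1, C5, C2 and C8, and the lactone unit spans C4 and C5 as a two-atom bridge. C4 and C5 are now saturated bridgehead carbons, each with one hydrogen.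

Barriers from the separated molecules, in electronic energy, in the gas phase, on geometries optimised at B3LYP-D3(BJ)/def2-SVP. This step's barrier reads 22.1 kcal/mol at M06-2X/def2-TZVP and 21.8 kcal/mol at ωB97M-V/def2-TZVP, a move by -0.3 kcal/mol. The 163 steps of its class computed alike show -0.5 kcal/mol in the median for that change, eight of ten between -1.0 kcal/mol and -0.1 kcal/mol: this step lies inside that span. Between M06-2X/def2-TZVP and ωB97M-V/def2-TZVP the class's median move is small, -0.5 kcal/mol: on a next step of this class computed alike it is the allowance that counts: 0.5 kcal/mol around the barrier at M06-2X/def2-TZVP with the median added, as in eight of ten or more of these steps. For this step too the sum came within the allowance: 21.6 kcal/mol, 0.2 kcal/mol from its barrier at ωB97M-V/def2-TZVP; with nothing added the two barriers lie 0.3 kcal/mol apart; this step is itself among the 163 steps counted.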